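Start with what sits on the reacting atoms in `c1ccc([C:9]#[N+:8][CH2-:3])cc1` and `C/[CH:7]=[CH:1]\C=O`. In the phenyl-bearing molecule, C9 carries the phenyl ring and is bonded to N8. N8 is in turn bonded to the methylene end C3, and C3 holds the formal negative charge. In the aldehyde, C1 carries the formyl group, C7 carries the methyl group, and a double bond joins C1 to C7. Either end of the phenyl-bearing molecule can reach either alkene carbon, so two different rings can close.

On the formyl-bearing carbon at substituted carbon path, C9-C1 forms and C3-C7 forms, giving `C[C@H:7]1[CH2:3][N:8]=[C:9](c2ccccc2)[C@H:1]1C=O`. On the formyl-bearing carbon at unsubstituted carbon path, C9-C7 forms and C3-C1 forms, giving `C[C@H:7]1[C:9](c2ccccc2)=[N:8][CH2:3][C@H:1]1C=O`. Two bonds form on each path, and in both the double bond C1-C7 drops to a single bond and the triple bond C9-N8 drops to a double bond.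

The forecaster reasoned that the formyl group would draw electrons out of the alkene and make C7 the electrophilic site. The forecaster thought that C9 would act like a carbene carbon, with the phenyl ring enlarging that end. The forecaster inferred that C9 should bond to C7 and C3 to C1. The forecaster judged that bringing the phenyl ring up to the methyl group would cost something. The forecaster expected that the electronic match would still give the formyl-bearing carbon at unsubstituted carbon path the lower barrier.

The setting, unless another is named: electronic energy, ωB97M-V/def2-TZVP//B3LYP-D3(BJ)/def2-SVP, the gas phase, with a barrier measured from the separated molecules. On the two barriers, the blind forecast that the formyl-bearing carbon at unsubstituted carbon path would have the lower barrier does not hold: the barrier in electronic energy above the separated molecules at ωB97M-V/def2-TZVP//B3LYP-D3(BJ)/def2-SVP in the gas phase on the formyl-bearing carbon at substituted carbon path, 0.2 kcal/mol, and that on the formyl-bearing carbon at unsubstituted carbon path, 0.4 kcal/mol, are about the same.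

For the saddle points, bond orders are Wiberg bond orders in the IAO basis and charges are IAO charges, at B3LYP-D3(BJ)/def2-SVP. At the saddle point of the pairing that puts C3 on the methyl-bearing carbon, C3-C7 at the transition state of the formyl-bearing carbon at substituted carbon path, 2.39 Å, is shorter than C9-C1, 2.58 Å. The other pairing puts C9 on that carbon, and there C3-C1 at the transition state of the formyl-bearing carbon at unsubstituted carbon path, 2.70 Å, is longer than C9-C7, 2.32 Å. The transition state is early in both paths.

Set side by side, the barrier in electronic energy above the separated molecules at ωB97M-V/def2-TZVP//B3LYP-D3(BJ)/def2-SVP in the gas phase of the formyl-bearing carbon at unsubstituted carbon path and that of the formyl-bearing carbon at substituted carbon path lie 0.2 kcal/mol apart, which counts as about the same. The formyl-bearing carbon at substituted carbon path and the formyl-bearing carbon at unsubstituted carbon path lie too close to name a winner.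

The two saddle points can still be compared atom by atom, beginning with the phenyl-bearing molecule. At the methylene end, the charge on C3 at the transition state of the formyl-bearing carbon at substituted carbon path, -0.26 e, is more negative than that at the transition state of the formyl-bearing carbon at unsubstituted carbon path, -0.22 e. At the phenyl-bearing end, the charge on C9 at the transition state of the formyl-bearing carbon at unsubstituted carbon path, 0.04 e, is more negative than that at the transition state of the formyl-bearing carbon at substituted carbon path, 0.07 e. On the alkene carbons, one saddle point has -0.22 e on C1 at the transition state of the formyl-bearing carbon at substituted carbon path and -0.11 e on C7. The other has -0.24 e on C1 at the transition state of the formyl-bearing carbon at unsubstituted carbon path and -0.09 e on C7.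

Going on to the two rings, the reaction energy in electronic energy between the separate, relaxed molecules of the two sides at ωB97M-V/def2-TZVP//B3LYP-D3(BJ)/def2-SVP in the gas phase on the formyl-bearing carbon at substituted carbon path, -75.4 kcal/mol, and that on the formyl-bearing carbon at unsubstituted carbon path, -75.5 kcal/mol, are about the same. A second reading of the two saddle points comes from the geometry calculation itself, and there the barrier in electronic energy above the separated molecules at B3LYP-D3(BJ)/def2-SVP in the gas phase on the formyl-bearing carbon at unsubstituted carbon path, -1.9 kcal/mol, is higher than that on the formyl-bearing carbon at substituted carbon path, -3.1 kcal/mol.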